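`O=[c:2]1[o:9][c:6](-c2cccc(-c3ccccc3Cl)c2)[n:4][s:3]1`

Start with the ring as drawn. It has five members: C2, O9, C6, N4 and S3. C2 carries the carbonyl oxygen and stands between O9 and S3, so the carbonyl carbon has one ring oxygen and one ring sulfur as neighbours. C6 stands between O9 and N4 and bears a phenyl ring, which in turn carries an ortho-chlorophenyl group at its meta position. N4 is joined to S3, and that closes the ring.

The step as drawn is `O=[c:2]1[o:9][c:6](-c2cccc(-c3ccccc3Cl)c2)[n:4][s:3]1>>O=[C:2]=[O:9].Clc1ccccc1-c1cccc([C:6]#[N+:4][S-:3])c1`. The step drawn here, read from left to right, is a loss of carbon dioxide from a 1,3,4-oxathiazol-2-one to a nitrile sulfide.

Two ring bonds break, C6-O9 and S3-C2. C2 leaves with O9 and the carbonyl oxygen as carbon dioxide, and C6 keeps N4, S3 and the aryl group in the nitrile sulfide.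

From the structures alone, the two breaking bonds would look unequal. The forecaster judged S3-C2 to be long and weak, a carbon-sulfur single bond beside a carbonyl. It thought C6-O9 would be shorter and stiffer, with an ester-like character. It reasoned that breaking C6-O9 would demand a tightening of the carbon-nitrogen bond to a triple bond. The forecaster expected S3-C2 to run ahead of C6-O9. It argued that a high-energy dipole among the products should make the step noticeably endothermic in electronic energy. That should pull the transition state toward the product side, while the early departure of sulfur would hold it back. The forecaster concluded that the transition state would be central. It pictured one saddle with no intermediate, a path in one stage. The forecaster reasoned that a ring like this should need sustained heating, and it guessed the barrier from that.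

Now the calculated path. The level is B3LYP-D3(BJ)/def2-SVP in the gas phase and the energies are given in electronic energy, unless something else is named; a barrier is counted from the minimum at the reactant end of the path. The bond orders are of Wiberg's kind, in the IAO basis and the charges are IAO charges.

The bonds to watch are C6-O9 and S3-C2. 1% into the stretch of the path in which the bonds change, the electronic energy at B3LYP-D3(BJ)/def2-SVP in the gas phase stands at 6.5 kcal/mol above the minimum at the reactant end of the path; C6-O9 is 1.45 Å long (bond order 0.96), S3-C2 is 1.85 Å long (0.98).

How high is the top of the path? The calculation gives a barrier of 33.9 kcal/mol in electronic energy above the minimum at the reactant end of the path at B3LYP-D3(BJ)/def2-SVP in the gas phase. Beside it stands a barrier of 41.6 kcal/mol in electronic energy above the minimum at the reactant end of the path at ωB97M-V/def2-TZVP//B3LYP-D3(BJ)/def2-SVP in the gas phase. The blind forecast of 32.0 kcal/mol for the barrier in electronic energy above the minimum at the reactant end of the path at B3LYP-D3(BJ)/def2-SVP in the gas phase came out 1.9 kcal/mol too low, which counts as a hit.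

Where does the transition state lie? The transition state comes at 49% of the stretch of the path in which the bonds change. The blind forecast that the transition state would be central does not hold: judged by how far the bond changes have come, the transition state is late.

Do C6-O9 and S3-C2 change together or one after the other? The forecast that S3-C2 would change before C6-O9 along the path does not hold: along the path C6-O9 changes before S3-C2. C6-O9 reaches half of its change at 32% of the stretch of the path in which the bonds change, and S3-C2 reaches half of its change at 48% of that stretch. At the transition state, S3-C2 is less advanced than C6-O9.

As for the shape of the path, the blind forecast that the path would run in one stage holds: along the path the bonds change in one stage.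

Look once more at C6-O9 and S3-C2. 74% into the stretch of the path in which the bonds change, the electronic energy at B3LYP-D3(BJ)/def2-SVP in the gas phase stands at 28.1 kcal/mol above the minimum at the reactant end of the path; C6-O9 is 2.30 Å long (bond order 0.07), S3-C2 is 2.46 Å long (0.25).

The point at 74% of that stretch is not the path's end: its energy stands 19.4 kcal/mol above the minimum at the product end of the path. The step carries a reaction energy of 8.7 kcal/mol in electronic energy between the minima at the two ends of the path at B3LYP-D3(BJ)/def2-SVP in the gas phase.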